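Question: what number is meant by the barrier of the cycloaddition `Cl/[CH:5]=[CH:3]\[CH:1]=[CH2:7].COC(=O)[C:2](Cl)=[CH2:9]>>COC(=O)[C@:2]1(Cl)[C@@H:5](Cl)[CH:3]=[CH:1][CH2:7][CH2:9]1`, and how does it depend on the kind of energy and on the starting point of the count?

Read the structures as drawn. The diene `[CH2:7]=[CH:1]/[CH:3]=[CH:5]\Cl` carries a chlorine on its end C5, while its other end C7 is a plain methylene. The alkene `[CH2:9]=[C:2](Cl)C(=O)OC` bears both a chlorine and the methyl ester group on C2, and C9 is again a methylene. C7-C9 forms and C5-C2 forms, so a six-membered carbon ring closes. In it, C2 with chlorine and ester stands next to the chlorinated C5. C7-C1, C3-C5 and C9-C2 each drop to a single bond, and C1-C3 rises to a double bond. The transition state is endo, with the diene s-cis.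

The forecaster reasoned that the electronic match of the two partners is reasonable but not strong. It expected the groups gathered around C5 and C2 to push the barrier toward the upper end of the usual range for such cycloadditions, and it thought that the endo arrangement would give part of that back. For the reaction energy the forecaster argued that two pi bonds are traded for two sigma bonds, which should release much energy. It expected the neighbouring substituents and the ester's lost conjugation to take a little away.

On conventions, what follows is electronic energy at ωB97M-V/def2-TZVP on geometries from B3LYP-D3(BJ)/def2-SVP in the gas phase wherever nothing else is named, with each barrier counted from the separated molecules. The saddle point then stands at a barrier in electronic energy above the separated molecules at ωB97M-V/def2-TZVP//B3LYP-D3(BJ)/def2-SVP in the gas phase that comes to 25.5 kcal/mol. The blind forecast of 21.0 kcal/mol for the barrier in electronic energy above the separated molecules at ωB97M-V/def2-TZVP//B3LYP-D3(BJ)/def2-SVP in the gas phase lies 4.5 kcal/mol under the calculated value. For the product side, the blind forecast of -36.0 kcal/mol for the reaction energy in electronic energy between the separate, relaxed molecules of the two sides at ωB97M-V/def2-TZVP//B3LYP-D3(BJ)/def2-SVP in the gas phase lies 11.3 kcal/mol over the calculated value.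

Now the kind of energy. Zero-point energy is the vibrational energy that a molecule keeps even in its lowest vibrational state. Here going from electronic energy to electronic energy with zero-point energy at B3LYP-D3(BJ)/def2-SVP in the gas phase raises the barrier, counted from the separated molecules, by 1.6 kcal/mol. With thermal terms included, the calculation yields a barrier in enthalpy above the separated molecules at ωB97M-V/def2-TZVP//B3LYP-D3(BJ)/def2-SVP in the gas phase that comes to 26.5 kcal/mol. The next kind is a barrier in free energy (harmonic, 1 atm) above the separated molecules at ωB97M-V/def2-TZVP//B3LYP-D3(BJ)/def2-SVP in the gas phase that comes to 40.4 kcal/mol. With the other treatment of the low modes the same saddle point has a barrier in free energy (low modes after Grimme, 1 atm) above the separated molecules at ωB97M-V/def2-TZVP//B3LYP-D3(BJ)/def2-SVP in the gas phase that comes to 41.1 kcal/mol. Changing the standard state of the harmonic value leaves a barrier in free energy (harmonic, 1 M) above the separated molecules at ωB97M-V/def2-TZVP//B3LYP-D3(BJ)/def2-SVP in the gas phase that comes to 38.6 kcal/mol.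

Finally the starting point. The two partners form a complex, and from it the computed climb is a barrier in electronic energy above the complex of the two partners at ωB97M-V/def2-TZVP//B3LYP-D3(BJ)/def2-SVP in the gas phase that comes to 27.3 kcal/mol. On the level of the geometries, counted from the complex of the two partners the barrier in electronic energy at B3LYP-D3(BJ)/def2-SVP in the gas phase is 4.6 kcal/mol higher than counted from the separated molecules. Keep basis-set superposition in mind: with a double-zeta basis, partners that sit close use each other's basis functions, so the complex and the saddle point both come out a few kcal/mol too low relative to the separated molecules.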